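`C[C:3]([O:9][C@@H:6](C1OCCO1)[CH:5]=[CH2:4])=[NH:7]`

Question: how high is the barrier of this step, and which number does "the barrier" stand for?

C6 carries the dioxolane ring and O9, and it is joined to C5. C5 is double-bonded to the terminal methylene C4. O9 links C6 to C3, which bears a methyl group and a double bond to N7. The reaction as drawn is `C[C:3]([O:9][C@@H:6](C1OCCO1)[CH:5]=[CH2:4])=[NH:7]>>C[C:3](=[O:9])[NH:7][CH2:4]/[CH:5]=[CH:6]/C1OCCO1`. N7-C4 forms and O9-C6 breaks. C3-O9 rises to a double bond and N7-C3 drops to a single bond, while C6-C5 rises to a double bond and C5-C4 drops to a single bond. As drawn, from left to right, this step is a [3,3]-sigmatropic rearrangement of an allylic imidate to an amide (the Overman type). At the transition state the reacting atoms form a ring of six atoms, a chair.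

The forecaster reasoned that an imidate would be less stable than its amide isomer. It reasoned that the carbon-oxygen double bond and the nitrogen lone pair conjugated to it would stabilise the amide. The forecaster expected a further gain from the terminal alkene becoming a trans disubstituted alkene. Both effects should push the step strongly downhill. The barrier would be that of a neutral step with no catalyst. Polarisation of the imidate should help the transition state somewhat. The forecaster reasoned that the methyl group on C3 would give no electron-withdrawing help and that the dioxolane ring on C6 would withdraw only mildly.

The setting, unless another is named: electronic energy, ωB97M-V/def2-TZVP//B3LYP-D3(BJ)/def2-SVP, the gas phase, with a barrier measured from the reactant at its lowest located minimum. The calculation arrives at a barrier that comes to 39.9 kcal/mol above the reactant at its lowest located minimum, in electronic energy at ωB97M-V/def2-TZVP//B3LYP-D3(BJ)/def2-SVP in the gas phase. The blind forecast of 27.0 kcal/mol for the barrier in electronic energy above the reactant at its lowest located minimum at ωB97M-V/def2-TZVP//B3LYP-D3(BJ)/def2-SVP in the gas phase was 12.9 kcal/mol too low.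

The same saddle point can be quoted in other kinds of energy. Zero-point energy comes next, with a barrier that comes to 38.7 kcal/mol above the reactant at its lowest located minimum, in electronic energy with zero-point energy at ωB97M-V/def2-TZVP//B3LYP-D3(BJ)/def2-SVP in the gas phase. Enthalpy then brings a barrier that comes to 38.2 kcal/mol above the reactant at its lowest located minimum, in enthalpy at ωB97M-V/def2-TZVP//B3LYP-D3(BJ)/def2-SVP in the gas phase. The free energy of activation is the free energy of the transition state minus that of the reactant, with the thermal motions counted in at a given temperature and standard state. The harmonic treatment gives a barrier that comes to 40.7 kcal/mol above the reactant at its lowest located minimum, in free energy (harmonic, 1 atm) at ωB97M-V/def2-TZVP//B3LYP-D3(BJ)/def2-SVP in the gas phase. A change of standard state gives a barrier that comes to 40.7 kcal/mol above the reactant at its lowest located minimum, in free energy (harmonic, 1 M) at ωB97M-V/def2-TZVP//B3LYP-D3(BJ)/def2-SVP in the gas phase. The low modes, treated apart, give a barrier that comes to 39.7 kcal/mol above the reactant at its lowest located minimum, in free energy (low modes after Grimme, 1 atm) at ωB97M-V/def2-TZVP//B3LYP-D3(BJ)/def2-SVP in the gas phase. Its counterpart at the other standard state is a barrier that comes to 39.7 kcal/mol above the reactant at its lowest located minimum, in free energy (low modes after Grimme, 1 M) at ωB97M-V/def2-TZVP//B3LYP-D3(BJ)/def2-SVP in the gas phase.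

Every barrier so far starts from the reactant at its lowest located minimum. The minimum at the reactant end of the path is a starting point of its own, with a barrier that comes to 36.7 kcal/mol above the minimum at the reactant end of the path, in electronic energy at ωB97M-V/def2-TZVP//B3LYP-D3(BJ)/def2-SVP in the gas phase.

The step leads to the amide. The calculation yields a -16.9 kcal/mol reaction energy between the reactant and the product, each at its lowest located minimum, in electronic energy at ωB97M-V/def2-TZVP//B3LYP-D3(BJ)/def2-SVP in the gas phase. The blind forecast of -19.0 kcal/mol for the reaction energy in electronic energy between the reactant and the product, each at its lowest located minimum at ωB97M-V/def2-TZVP//B3LYP-D3(BJ)/def2-SVP in the gas phase was 2.1 kcal/mol too low. The path ends with a -20.1 kcal/mol reaction energy between the minima at the two ends of the path, in electronic energy at ωB97M-V/def2-TZVP//B3LYP-D3(BJ)/def2-SVP in the gas phase. The geometry method has a -21.9 kcal/mol reaction energy between the minima at the two ends of the path, in electronic energy at B3LYP-D3(BJ)/def2-SVP in the gas phase.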